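On seeing the two structures, the forecaster thought of a cycloaddition in a single transition state. It reasoned that two new sigma bonds and a new ring should repay the lost pi bonding many times over. The forecaster concluded that a step releasing so much energy should have an early transition state, with both new bonds still long. The forecaster argued that the carbon end of the dipole should be its more nucleophilic terminus (mistakenly, since in a nitrile oxide that is the oxygen) and its more polarizable one, and it expected the new carbon-carbon bond to be the shorter of the two at the saddle point. The forecaster assumed that the ester group would pull the orbitals of the alkyne down and ease the climb, and it thought that the uneven bonding would cost some of that gain. The barrier was expected to lie somewhat below that of an unactivated alkyne.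

What has to be settled before any of this can be tested? To begin with, who is who: partner A is `[CH:9]#[N+:1][O-:8]`, which bears N1, O8 and C9, and partner B is `CC[C:6]#[C:7]C(=O)OC`, which bears C6 and C7. The drawn structures then fix the bookkeeping. C9-C6 forms and O8-C7 forms, and the product `CC[c:6]1[cH:9][n:1][o:8][c:7]1C(=O)OC` is a ring of five atoms in which C6 carries the ethyl group and C7 the ester group.

How long is the carbon-carbon contact where the energy peaks? The optimised saddle point has a C9-C6 distance of 2.14 Å at the transition state. On that distance, the forecast of 2.20 Å for C9-C6 came out 0.06 Å too long, which counts as a hit. And the contact from oxygen to the ester-bearing carbon? There the same structure shows an O8-C7 distance of 2.47 Å. The forecast of 2.35 Å for O8-C7 came out 0.12 Å too short, which counts as a hit.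

Distances alone do not tell how much bonding is present, and a second measure needs its definition: the bond orders are of Wiberg's kind, in the IAO basis and the charges are IAO charges, at B3LYP-D3(BJ)/def2-SVP. By this measure C9-C6 has covered 24% of the way to its product bond order at the transition state, and O8-C7 has covered 14% of the way to its product bond order. For the pair, the two forming bonds have made 19% of their change in bond order on average. Where on the path does that leave the saddle point? Concerning its position, the blind forecast that the transition state would be early holds: the transition state is early.

What does it cost each molecule to reach this geometry? Energies need a convention, and it is this: what follows is electronic energy with zero-point energy at ωB97M-V/def2-TZVP on geometries from B3LYP-D3(BJ)/def2-SVP in the gas phase wherever nothing else is named, with each barrier counted from the complex of the two partners. Bending the dipole shows up as an electronic distortion energy of partner A of 15.5 kcal/mol at B3LYP-D3(BJ)/def2-SVP in the gas phase. Bending the alkyne appears as an electronic distortion energy of partner B of 7.1 kcal/mol at B3LYP-D3(BJ)/def2-SVP in the gas phase. Set against both stands an electronic interaction energy of -10.7 kcal/mol between the two distorted partners at the transition state at B3LYP-D3(BJ)/def2-SVP in the gas phase.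

Which orbital pairing lies closer in energy? In the computed frontier orbitals, the gap from the HOMO of partner B to the LUMO of partner A at B3LYP-D3(BJ)/def2-SVP, 7.7 eV, is larger than the gap from the HOMO of partner A to the LUMO of partner B at B3LYP-D3(BJ)/def2-SVP, 6.5 eV.

How much energy does the ring closure set free? The calculation gives a -74.1 kcal/mol reaction energy in electronic energy with zero-point energy between the minima at the two ends of the path at ωB97M-V/def2-TZVP//B3LYP-D3(BJ)/def2-SVP in the gas phase.

The remaining question is the height of the climb, and its answer depends on where the counting starts. Counted one way, the calculation finds a barrier in electronic energy above the separated molecules at B3LYP-D3(BJ)/def2-SVP in the gas phase that comes to 11.8 kcal/mol. Counted the other way, it yields a barrier in electronic energy with zero-point energy above the complex of the two partners at ωB97M-V/def2-TZVP//B3LYP-D3(BJ)/def2-SVP in the gas phase that comes to 22.2 kcal/mol. As for the height, the blind forecast of 12.0 kcal/mol for the barrier in electronic energy with zero-point energy above the complex of the two partners at ωB97M-V/def2-TZVP//B3LYP-D3(BJ)/def2-SVP in the gas phase came out 10.2 kcal/mol too low.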